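`C[C:9](C#N)=[N+:7]=[N-:2].[CH:5]#[CH:3]`

Five atoms make up the ring in which everything happens: C9, N7 and N2 from `C[C:9](C#N)=[N+:7]=[N-:2]`, and C3 and C5 from `[CH:5]#[CH:3]`. In the first molecule C9 carries a methyl group and a cyano group and is joined to N7, which bears the formal positive charge; N2, at the end of the chain, bears the formal negative charge. The second molecule is a two-carbon alkyne with one hydrogen on each carbon.

Which bonds have to change to reach `C[C@:9]1(C#N)[N:7]=[N:2][CH:3]=[CH:5]1`? C9-C5 forms and N2-C3 forms, and these two new bonds close the ring. C9-N7 drops to a single bond. C5-C3, drawn triple in the alkyne, is drawn double in the product. In the product the formal charges are gone, and C9 has four single bonds.

Three things are open. How does the path run from one end to the other? Where on it does the transition state lie? How high is the barrier?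

The course of the path comes up for an answer now, and the calculation gives that the path has a single stage.

Two conventions are needed to follow the atoms along it. For the bonds, by bond order is meant the Wiberg bond order in the IAO basis. For the energies, unless something else is named, an energy here is an electronic energy at B3LYP-D3(BJ)/def2-SVP in the gas phase, and a barrier is counted from the complex of the two partners.

What do the two ring-closing contacts look like on the reactant side of the path? The things to look at are the two distances across the gap between the molecules and the bond order in each. The calculation gives that at 24% of the stretch of the path in which the bonds change the electronic energy at B3LYP-D3(BJ)/def2-SVP in the gas phase is 16.4 kcal/mol above the complex of the two partners, with C9-C5 at 2.34 Å (bond order 0.20), N2-C3 at 2.35 Å (0.19).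

Where is the top of the path? According to the calculation, the transition state comes at 33% of the stretch of the path in which the bonds change. On that count, judged by how far the bond changes have come, the transition state is early.

How does each of the two new bonds proceed through the stretch? The calculation gives that C9-C5 reaches half of its change at 46% of the stretch of the path in which the bonds change, and that N2-C3 reaches half of its change at 53% of that stretch.

What does the ring look like on the product side? The same two contacts are the ones to watch, now with the energy counted against the same complex. The calculation finds that at 73% of the stretch of the path in which the bonds change the electronic energy at B3LYP-D3(BJ)/def2-SVP in the gas phase is -10.6 kcal/mol above the complex of the two partners, with C9-C5 at 1.78 Å (bond order 0.83), N2-C3 at 1.87 Å (0.77).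

How high, then, is the climb? For the path itself the calculation gives a barrier of 17.4 kcal/mol in electronic energy above the complex of the two partners at B3LYP-D3(BJ)/def2-SVP in the gas phase. On the same geometries the calculation gives a barrier of 19.7 kcal/mol in electronic energy above the complex of the two partners at ωB97M-V/def2-TZVP//B3LYP-D3(BJ)/def2-SVP in the gas phase.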